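Two bonds have to be made in `[N-:9]=[N+:1]=[O:7].CC(=O)O[C:4]1=[CH:5]CCC1>>CC(=O)O[C@:4]12CCC[C@H:5]1[O:7][N:1]=[N:9]2`: O7-C5 and N9-C4 are both new. O7-N1 drops to a single bond, and C5-C4 drops to a single bond.

As drawn, from left to right, this step is a 1,3-dipolar cycloaddition of nitrous oxide to an alkene.

What are the two molecules? `[N-:9]=[N+:1]=[O:7]` is nitrous oxide, a chain of three atoms with N1 in the middle, joined to N9 and to O7 by double bonds as drawn. N9 carries the formal negative charge, N1 the formal positive charge, and O7 none. `CC(=O)O[C:4]1=[CH:5]CCC1` is a cyclopentene ring of five carbons with an acetate ester on its alkene: the ester oxygen is attached to C4.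

What sits at the reacting atoms? C4 bears the acetoxy group, a ring methylene and its double-bond partner C5. C5 bears one hydrogen, a ring methylene and C4. The two ends of the three-atom chain are the atoms that take up new bonds: O7 goes to C5, the carbon with the hydrogen, and N9 goes to C4, the carbon with the acetoxy group. N1 takes on no new partner.

What is new in the product? `CC(=O)O[C@:4]12CCC[C@H:5]1[O:7][N:1]=[N:9]2` holds a five-membered ring of C4, C5, O7, N1 and N9, which shares the C5-C4 bond with the carbocycle. C4 now bears N9 beside the acetoxy group and has no hydrogen; C5 bears O7 and keeps its hydrogen. The formal charges of the chain are gone, the two nitrogens are doubly bonded to each other as drawn, and C4 and C5 are stereocentres.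

Gas phase, electronic energies, barriers from the separated molecules; the geometries come from B3LYP-D3(BJ)/def2-SVP. +5.0 kcal/mol: by so much this step's barrier moves from B3LYP-D3(BJ)/def2-SVP, 23.0 kcal/mol, to ωB97M-V/def2-TZVP, 28.0 kcal/mol. The 75 steps of its class computed alike show +4.9 kcal/mol in the median for that change, eight of ten between +3.8 kcal/mol and +5.8 kcal/mol: this step lies inside that span. Add the class's median to a barrier at B3LYP-D3(BJ)/def2-SVP: in eight of ten or more of these steps the sum lay within 1.1 kcal/mol of the barrier at ωB97M-V/def2-TZVP; on a next step of the class allow for as much. Held against this step: the sum, 27.9 kcal/mol, lies 0.1 kcal/mol from the barrier at ωB97M-V/def2-TZVP, 28.0 kcal/mol: inside the allowance.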